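The bonds to be made and broken in `C1[CH2:6][CH:7]1[OH:2].N=[C:4]=[NH:8]>>[H]/N=[C:4](/[NH2:8])[CH2:6]C[CH:7]=[O:2]` are four: C6-C4 and N8-H2 form, C6-C7 and O2-H2 break. What is called its class here: steps of two public data sets, computed anew, whose bonds form, break and change in order between the same elements and in the same pattern as this one's. One molecule is cyclopropanol, a three-membered carbon ring made up of C6, C7 and a third, unlabelled methylene carbon. C7 carries the hydroxyl group, made up of O2 and H2, and one hydrogen of its own; C6 is a methylene carbon with two hydrogens. The other molecule is the parent carbodiimide, in which C4 stands between two nitrogens and is doubly bonded to each. N8 is one of these nitrogens, and each nitrogen carries one hydrogen. C4 itself bears no hydrogen. C6-C7 is one of the three ring bonds; the other two, from the unlabelled carbon to C6 and to C7, stay in place. In cyclopropanol the atoms C6, C7, O2 and H2 lie in an unbroken chain, and in the carbodiimide C4 and N8 are neighbours. C6 attaches to C4 as C6-C7 breaks, and H2 passes from O2 to N8. C7-O2 rises to a double bond and C4-N8 drops to a single bond. At the saddle point the reacting atoms C4, C6, C7, O2, H2 and N8 form a ring of six atoms. The product is an open chain with an aldehyde group at one end and an amidine group at the other. C7 is now the aldehyde carbon, with its one hydrogen, and C4 bears C6, the amino nitrogen N8 with two hydrogens, and the imine nitrogen. Barriers from the separated molecules, in electronic energy, in the gas phase, on geometries optimised at B3LYP-D3(BJ)/def2-SVP. At M06-2X/def2-TZVP this step's barrier is 48.9 kcal/mol, at ωB97M-V/def2-TZVP 48.0 kcal/mol: a move by -0.9 kcal/mol. Among the 130 steps of its class computed alike the median move is +0.6 kcal/mol; between -0.6 kcal/mol and +1.4 kcal/mol lie eight of ten: this step lies under the lower end of that span. Add the class's median to a barrier at M06-2X/def2-TZVP: in eight of ten or more of these steps the sum lay within 1.2 kcal/mol of the barrier at ωB97M-V/def2-TZVP; on a next step of the class allow for as much. For this step the sum is 49.5 kcal/mol and the barrier at ωB97M-V/def2-TZVP 48.0 kcal/mol: 1.5 kcal/mol apart, outside the allowance; taken as it is, the barrier at M06-2X/def2-TZVP misses that at ωB97M-V/def2-TZVP by 0.9 kcal/mol; this step is itself among the 130 steps counted.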